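The bonds to be made and broken in this step are read from the labelled atoms of `CCC[C:9]#[N+:2][S-:1].c1csc([C:8]#[CH:5])c1>>CCC[c:9]1[n:2][s:1][cH:5][c:8]1-c1cccs1`. The step drawn here, read from left to right, is a 1,3-dipolar cycloaddition of a nitrile sulfide to an alkyne. Two bonds form here, C9-C8 and S1-C5, and each joins an end atom of one molecule to an end atom of the other.

The nitrile sulfide `CCC[C:9]#[N+:2][S-:1]` is a chain of three heavy atoms, C9, N2 and S1. C9 is triply bonded to N2, and N2 is singly bonded to S1. N2 carries a formal positive charge and S1 a formal negative charge. C9 bears a propyl group, while N2 and S1 carry no substituent.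

The alkyne `c1csc([C:8]#[CH:5])c1` has its triple bond between C8 and C5. C5 is the terminal carbon and bears one hydrogen. C8 bears a thiophene ring, attached through the ring carbon next to the ring sulfur. The new bonds therefore link the propyl-bearing carbon to the thiophene-bearing carbon, and the negatively charged sulfur to the hydrogen-bearing carbon.

Nothing in the drawing breaks. The two remaining changes lie in the triple bonds: C9-N2 and C8-C5 are each drawn triple in the reactants and stand as ring bonds in the product.

The product `CCC[c:9]1[n:2][s:1][cH:5][c:8]1-c1cccs1` holds a new five-membered ring of one nitrogen, one sulfur and three carbons, with no formal charges. In this ring C9 keeps the propyl group, C8 keeps the thiophene ring, and C5 keeps its hydrogen.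

The geometries come from B3LYP-D3(BJ)/def2-SVP; the barriers, electronic energies in the gas phase, count from the separated molecules. This step's barrier reads 5.4 kcal/mol at B3LYP-D3(BJ)/def2-SVP and 8.2 kcal/mol at B3LYP-D3(BJ)/def2-TZVP, a move by +2.8 kcal/mol. That move has a median of +2.4 kcal/mol in its class (298 steps computed alike) and runs from +1.8 kcal/mol to +3.4 kcal/mol in eight of ten: this step lies inside that span. What to allow for on a next step of this class computed alike: 1.0 kcal/mol around the barrier at B3LYP-D3(BJ)/def2-SVP with the class's median added, as in eight of ten or more of these steps. For this step too the sum came within the allowance: 7.8 kcal/mol, 0.4 kcal/mol from its barrier at B3LYP-D3(BJ)/def2-TZVP.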